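`CC[C:5]#[N+:4][N-:7]C.N#C/[CH:6]=[CH:3]/C#N`

One group is changed and nothing else: the substituent on C5 is an ethyl group in `CC[C:5]#[N+:4][N-:7]C` and a trifluoromethyl group in `C[N-:7][N+:4]#[C:5]C(F)(F)F`. Both molecules meet the same partner, `N#C/[CH:6]=[CH:3]/C#N`, which has a cyano group on C3 and another on C6. Reading the drawn reaction, two bonds form, C5-C6 and N7-C3, while C5-N4 drops to a double bond and C6-C3 drops to a single bond. The product is a ring of five atoms. The varied group therefore sits directly on an atom that gains a bond, and N7 lies two bonds away from that atom, at the other end of the chain.

A careful reader wants several things settled before saying anything about this pair. How high is each barrier, and how much does the exchange of one group alter it? What does the bond at the substituted atom look like at each transition state? Does the bond at the other end of the chain differ as well? Where does each step end?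

Energies need a stated convention, and here it is this: barriers are counted from the separated molecules; unless something else is named they are given in electronic energy, in the gas phase, at ωB97M-V/def2-TZVP//B3LYP-D3(BJ)/def2-SVP. For the exchange of the group on C5, from the trifluoromethyl member to the ethyl member the barrier in electronic energy above the separated molecules at ωB97M-V/def2-TZVP//B3LYP-D3(BJ)/def2-SVP in the gas phase goes down by 7.2 kcal/mol, from 3.6 kcal/mol to -3.6 kcal/mol.

A pair of barriers says where two saddle points lie in energy, and the structures remain to be examined. In each member the reacting atoms form a ring of five atoms at the transition state. The bond to ask about next is the one at the atom that carries the group. How long is C5-C6 at each saddle point? C5-C6 at the transition state of the ethyl member, 2.32 Å, is longer than that bond at the transition state of the trifluoromethyl member, 2.27 Å.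

A distance is one measure of a forming bond, and bond order is another. By bond order is meant the Wiberg bond order in the IAO basis, at B3LYP-D3(BJ)/def2-SVP. How far has C5-C6 come in each member? C5-C6 has covered 22% of the way to its product bond order at the transition state of the ethyl member, and C5-C6 has covered 27% of the way to its product bond order at the transition state of the trifluoromethyl member.

Then comes the bond at the other end of the chain. How long is N7-C3? N7-C3 at the transition state of the ethyl member, 2.38 Å, is shorter than that bond at the transition state of the trifluoromethyl member, 2.43 Å. And how far has it come? The share of its change in bond order that N7-C3 has made at the transition state of the trifluoromethyl member, 20%, and that at the transition state of the ethyl member, 19%, are about the same.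

Two questions about the whole step are still open. How do the two new bonds of the ethyl member stand against each other? At the transition state of the ethyl member, C5-C6 and N7-C3 are about equally far along. And where on the path do the saddle points lie? The transition state is early in both members.

Where does each step end, once the ring is closed? The reaction energy in electronic energy between the separate, relaxed molecules of the two sides at ωB97M-V/def2-TZVP//B3LYP-D3(BJ)/def2-SVP in the gas phase for the trifluoromethyl member, -66.0 kcal/mol, is higher than that for the ethyl member, -68.4 kcal/mol.

A sceptic also wants a second estimate of the two barriers, and the barrier in electronic energy above the separated molecules at B3LYP-D3(BJ)/def2-SVP in the gas phase for the trifluoromethyl member, -0.9 kcal/mol, is higher than that for the ethyl member, -6.6 kcal/mol.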